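`[H]/N=[C:7](\[O:2]C)[CH:6](C)[C:5]#C`

Notes to self, one step. The ring in which the bonds change has four atoms at the saddle point: O2, C5, C6 and C7. The step as written is `[H]/N=[C:7](\[O:2]C)[CH:6](C)[C:5]#C>>C[CH:6]=[C:7]=N.C#[C:5][O:2]C`.

Reading the reactant `[H]/N=[C:7](\[O:2]C)[CH:6](C)[C:5]#C`: C7 is the imidate carbon, bonded to nitrogen by a double bond, to the methoxy oxygen O2 and to C6. C6 carries a methyl group, a hydrogen and the alkyne carbon C5. O2 and C5 are thus both one atom away from the C6-C7 bond, on opposite ends of it.

Now the changes. O2-C5 forms. C6-C5 breaks. C7-O2 breaks. C6-C7 rises to a double bond. What comes out is two molecules: `C[CH:6]=[C:7]=N`, which keeps C6, C7 and the nitrogen, and `C#COC`, in which the methoxy oxygen is bonded to the alkyne carbon. In effect the methoxy group and the ethynyl group leave neighbouring carbons joined to each other.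

Convention for everything below: the level is B3LYP-D3(BJ)/def2-SVP in the gas phase and the energies are given in electronic energy, unless something else is named; a barrier is counted from the minimum at the reactant end of the path. The saddle point and the minima on both sides were optimised there, and the two other levels are single points on those geometries.

Questions I want answered. How high is the barrier for this four-atom exchange? By how much does the number differ when a different level is used for the energy? And what does the reaction energy come to at each level?

Shifts before absolute values, one level after another. For the barrier, going from B3LYP-D3(BJ)/def2-SVP to M06-2X/def2-TZVP//B3LYP-D3(BJ)/def2-SVP, in electronic energy in the gas phase, raises the barrier, counted from the minimum at the reactant end of the path, by 7.5 kcal/mol. With the remaining level, going from B3LYP-D3(BJ)/def2-SVP to ωB97M-V/def2-TZVP//B3LYP-D3(BJ)/def2-SVP, in electronic energy in the gas phase, raises the barrier, counted from the minimum at the reactant end of the path, by 4.5 kcal/mol.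

The barriers themselves, same order of levels: with the saddle point and the minima on both sides kept as optimised at B3LYP-D3(BJ)/def2-SVP, the barrier in electronic energy above the minimum at the reactant end of the path in the gas phase comes to 82.4 kcal/mol at B3LYP-D3(BJ)/def2-SVP, 89.9 kcal/mol at M06-2X/def2-TZVP and 86.9 kcal/mol at ωB97M-V/def2-TZVP.

Reaction energies, kept apart from the barriers. At the geometry's own level the calculation finds a reaction energy of 43.6 kcal/mol in electronic energy between the minima at the two ends of the path at B3LYP-D3(BJ)/def2-SVP in the gas phase. The next single point yields a reaction energy of 44.6 kcal/mol in electronic energy between the minima at the two ends of the path at M06-2X/def2-TZVP//B3LYP-D3(BJ)/def2-SVP in the gas phase. The third entry to copy into my summary is a reaction energy of 46.3 kcal/mol in electronic energy between the minima at the two ends of the path at ωB97M-V/def2-TZVP//B3LYP-D3(BJ)/def2-SVP in the gas phase.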